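Which bonds have to be made and which broken in `C[C:5]#[N+:4][C-:7](C)C.C[C:8](C(F)(F)F)=[O:9]>>C[C:5]1=[N:4][C:7](C)(C)[O:9][C@:8]1(C)C(F)(F)F`? Two bonds have to form, C5-C8 and C7-O9, and nothing has to break outright: C8-O9 drops to a single bond and N4-C5 to a double bond. N4-C7 is drawn single on both sides, which leaves open what the computed bond does along the way.

As drawn, from left to right, this step is a 1,3-dipolar cycloaddition of a nitrile ylide to a carbonyl group.

Partner A is `C[C:5]#[N+:4][C-:7](C)C`, which bears N4, C5 and C7, and partner B is `C[C:8](=[O:9])C(F)(F)F`, which bears C8 and O9. What sits on the reacting atoms? C5 carries one methyl group, C7 carries two, and C8 carries a methyl group and a trifluoromethyl group. The drawn product holds a ring of five atoms.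

A sceptic now wants several things settled, and the drawing settles none of them. How close have the reacting atoms come at the transition state? Does either new bond exist there in any measure? How high does the step stand, and from what starting point? Which partner gives electrons?

Distance comes first. The optimised transition state has C5-C8 at 3.47 Å and C7-O9 at 3.09 Å at the transition state. The closed ring has a C5-C8 distance of 1.54 Å at the product end of the path and a C7-O9 distance of 1.45 Å.

A distance alone is one measure of bonding, and bond orders are another. The bond orders are of Wiberg's kind, in the IAO basis and the charges are IAO charges, at B3LYP-D3(BJ)/def2-SVP. How far has each new bond come? C5-C8 has covered -1% of the way to its product bond order at the transition state, and C7-O9 has covered 0% of the way to its product bond order. At the transition state, C7-O9 and C5-C8 are about equally far along. What of two of the bonds of the reactants whose computed order the step alters? The structure has a bond order of 1.90 for C8-O9 at the transition state and a bond order of 1.61 for N4-C7. Where on the path does this point lie? The saddle point is early. And what moves in the motion across it? The structure has a single imaginary frequency of 60i cm-1, and C5-C8 makes up 66% of the stretching of the two forming bonds in the imaginary mode.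

Only now is the height worth asking about. Here the level is ωB97M-V/def2-TZVP//B3LYP-D3(BJ)/def2-SVP in the gas phase, energies are told in enthalpy and a barrier is measured from the separated molecules, save where something else is named. The calculation gives a barrier that comes to -6.8 kcal/mol in enthalpy above the separated molecules at ωB97M-V/def2-TZVP//B3LYP-D3(BJ)/def2-SVP in the gas phase.

Does the count change with the starting point? From the pair in contact, the computed figure is a barrier that comes to -0.3 kcal/mol in enthalpy above the complex of the two partners at ωB97M-V/def2-TZVP//B3LYP-D3(BJ)/def2-SVP in the gas phase.

Which partner, then, gives electrons? The frontier orbitals speak to the direction: the gap from the HOMO of partner A to the LUMO of partner B at B3LYP-D3(BJ)/def2-SVP, 3.3 eV, is smaller than the gap from the HOMO of partner B to the LUMO of partner A at B3LYP-D3(BJ)/def2-SVP, 8.0 eV. Has any charge actually moved at the saddle point? The computed structure has a net charge of 0.01 e on partner A at the transition state and a net charge of -0.01 e on partner B at the transition state.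

Where does the step end? The path closes with a reaction energy that comes to -68.0 kcal/mol in enthalpy between the separate, relaxed molecules of the two sides at ωB97M-V/def2-TZVP//B3LYP-D3(BJ)/def2-SVP in the gas phase.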